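The question: which bonds change when a six-membered lactone bearing an ester group meets a vinyl oxazole, and how high is the barrier of that step?

The lactone is `COC(=O)[c:1]1c(=O)o[cH:9][cH:4][cH:5]1`. C1 carries the methyl ester group, stands next to the lactone carbonyl carbon and bears no hydrogen. C9, at the other end of the carbon chain, bears one hydrogen and is bonded to the ring oxygen. C5 and C4 lie between them, each with one hydrogen. The six ring atoms are therefore C1, C5, C4, C9, the ring oxygen and the carbonyl carbon. Written with localised double bonds, the ring has them at C1-C5 and C4-C9, linked through C5-C4, so C1 and C9 are the two ends of a four-carbon diene.

The partner is `c1coc([CH:2]=[CH2:3])n1`. C2 carries the oxazole ring, attached at the ring carbon that lies between oxygen and nitrogen, and C3 is the methylene end of the vinyl group.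

The reaction as drawn is `COC(=O)[c:1]1c(=O)o[cH:9][cH:4][cH:5]1.c1coc([CH:2]=[CH2:3])n1>>COC(=O)[C@@:1]12C(=O)O[C@@H:9]([CH:4]=[CH:5]1)[C@H:2](c1ncco1)[CH2:3]2`. Reading the labels across the arrow, C1 is joined to C3 and C9 to C2, so two new carbon-carbon bonds link the partners. C1 now has four carbon neighbours: the ester carbon, the lactone carbonyl carbon, C5 and C3. C9 keeps its hydrogen and its ring oxygen and is bonded to C2, the carbon with the oxazole ring. Three links now run between C1 and C9: the carbonyl carbon with the ring oxygen, C5 with C4, and C3 with C2. The product is thus a bicycle with three bridges of two atoms each, and the bridge of C5 and C4 holds a double bond.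

Energies are electronic, at B3LYP-D3(BJ)/def2-SVP; the barrier is counted from the complex of the two partners; each number in a solvent rests on single points at the gas-phase geometries and is set against the gas phase; 0.5 kcal/mol or less counts as about the same. For this step the calculation finds a barrier of 25.7 kcal/mol in the gas phase. In acetonitrile the conductor-like model lowers the barrier by 0.7 kcal/mol and SMD lowers it by 1.2 kcal/mol. In toluene the conductor-like model lowers the barrier by 0.3 kcal/mol and SMD lowers it by 0.8 kcal/mol: the first counts as about the same as in the gas phase. Between the two solvents in the conductor-like model the barrier differs by 0.4 kcal/mol, which counts as about the same. Charges are IAO charges. The labelled atoms are the lactone ring carbons C1, C5, C4 and C9 and the vinyl carbons C2 and C3: C1-C3 and C9-C2 form, C1-C5, C4-C9 and C3-C2 each drop to a single bond, and C5-C4 rises to a double bond. At the transition state the labelled atoms bear about as much charge, signs aside, as at the reactant end of the path. In every 100 steps computed alike whose labelled atoms bear about as much charge, signs aside, at the transition state, acetonitrile in the conductor-like model lowers the barrier in 47, raises it in 18 and leaves it about the same in 35: this step belongs to the 47 with the lower barrier; in SMD acetonitrile lowers this step's barrier.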